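`COC/[C:2](=[CH:4]/[CH:5]=[CH2:1])[CH:6]=[CH2:9]>>COC[C:2]1=[CH:6][CH2:9][CH2:1][CH:5]=[CH:4]1`

`CC(=O)c1ccc(/[C:2](=[CH:4]/[CH:5]=[CH2:1])[CH:6]=[CH2:9])cc1>>CC(=O)c1ccc([C:2]2=[CH:6][CH2:9][CH2:1][CH:5]=[CH:4]2)cc1`

Read from left to right, both reactions drawn here are of one class: each is a 6 pi electrocyclic ring closure.

Both reactions start from one open chain of six carbon atoms, a hexatriene. Its atoms run C1, C5, C4, C2, C6, C9, with double bonds joining C1 to C5, C4 to C2 and C6 to C9. As drawn, the central double bond holds C5 and C6 cis to each other. C1 and C9 are the two methylene ends of the chain. In both members C1-C9 forms, and this new single bond closes the ring. In the same step C1-C5 drops to a single bond, C6-C9 drops to a single bond and C4-C2 drops to a single bond, while C5-C4 rises to a double bond and C2-C6 rises to a double bond. As drawn, no bond breaks. The one group that is changed sits on C2. In the methoxymethyl member, C2 carries a methylene carbon whose oxygen bears a methyl group. In the 4-acetylphenyl member, C2 carries a benzene ring with an acetyl group at the position para to C2. C2 is an interior atom of the chain, bonded to C6, and C6 is bonded to the ring-closing atom C9. Each product is a cyclohexadiene, a ring of six carbon atoms. In it, C2 and C6 share one double bond, C4 and C5 share the other, and C1 and C9 are methylene carbons. The changed group remains on C2.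

The geometries come from the gas phase for both media; for either member a barrier is the height above the reactant at its lowest located minimum; which barrier is the lower is said only for gaps over 1.0 kcal/mol; the barriers are given in electronic energy, all of them at B3LYP-D3(BJ)/def2-SVP.

In the gas phase the calculation gives 27.6 kcal/mol for the methoxymethyl member and 26.6 kcal/mol for the 4-acetylphenyl member; with 1.0 kcal/mol between the two, the barriers are too close to call.

The methoxymethyl member's barrier stands at 27.7 kcal/mol and the 4-acetylphenyl member's at 26.5 kcal/mol in a conductor-like polarizable continuum model of acetonitrile; between the two lies a gap of 1.2 kcal/mol, the 4-acetylphenyl member being the lower.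

Set against the gas phase, the conductor-like model of acetonitrile moves the methoxymethyl member's barrier by +0.1 kcal/mol and the 4-acetylphenyl member's by -0.1 kcal/mol; with its sign, as the 4-acetylphenyl member's barrier less the methoxymethyl member's, the gap reads -1.0 kcal/mol and then -1.2 kcal/mol: a move of 0.2 kcal/mol.

Taking the counted pairs of the class together, 146 pairs of 97 reactions, the median size of a barrier's move is 0.2 kcal/mol, that of a gap's move 0.2 kcal/mol; 0.5 kcal/mol or less is the move of eight gaps in ten; taken over the 92 pairs whose gap is called in the gas phase: the same order in the conductor-like model of acetonitrile in 81, the other order in none, too close to call in 11; the class's count takes in this pair too.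

With a further pair of the class in view, the gap in the conductor-like model of acetonitrile is usually found within 0.5 kcal/mol of the gap in the gas phase; a barrier's own median move, 0.2 kcal/mol, does not exceed a gap's 0.2 kcal/mol; these numbers leave aside how near the continuum model comes to the truth.

This pair's gap moves by 0.2 kcal/mol, within the allowance of 0.5 kcal/mol; the order of the two is too close to call in the gas phase and called in the conductor-like model of acetonitrile, with the 4-acetylphenyl member the lower.

How often such an estimate holds was counted on some computed cases of the class; for further cases it may hold less often.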